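`C[C@@:9]12[CH:5]=[CH:2][C@@H:6]([CH2:1][CH2:10]1)[C:4](C)=[C:7]2C#N>>C[c:9]1[cH:5][cH:2][cH:6][c:4](C)[c:7]1C#N.[CH2:1]=[CH2:10]`

`C[C:4]1=[C:7](C#N)[C@:9]2(C#N)[CH:5]=[CH:2][C@H:6]1[CH2:1][CH2:10]2>>C[c:4]1[cH:6][cH:2][cH:5][c:9](C#N)[c:7]1C#N.[CH2:1]=[CH2:10]`

Each of the two reactions drawn here, read from left to right, is a retro-Diels-Alder loss of an alkene from a bicyclooctadiene to an arene.

One group separates the two reactants: C9 bears a methyl group in the methyl member and a cyano group in the cyano member. Everything else in the drawings is shared. In each reactant, C9 and C6 are the bridgehead atoms, and C6 bears a hydrogen. Three two-carbon bridges join them. One runs through C5 and C2, which are joined by a double bond and each carry a hydrogen. Another runs through C7 and C4, also joined by a double bond; C7, next to C9, bears a cyano group, and C4, next to C6, bears a methyl group. The remaining bridge runs through the methylene carbons C10 and C1, with C10 attached to C9 and C1 attached to C6. The same two bonds break in both reactions, C9-C10 and C6-C1, and no bond forms between atoms that were previously unjoined. The varied group sits directly on C9, an atom that loses a bond. C1-C10 rises to a double bond, and these two carbons leave as ethene. The atoms C9, C5, C2, C6, C4 and C7 make up the benzene ring of the other product. In the methyl member, that ring carries methyl groups on C9 and C4, with the cyano group on C7 between them. In the cyano member, it carries cyano groups on C9 and C7 and a methyl group on C4.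

Every barrier below is an electronic energy in the gas phase; at 1.0 kcal/mol or less a gap counts as too close to call; the geometries come from B3LYP-D3(BJ)/def2-SVP for both levels; the two barriers have the same kind of zero: the reactant at its lowest located minimum.

At B3LYP/def2-SVP the calculation gives 31.1 kcal/mol for the methyl member and 29.6 kcal/mol for the cyano member; the cyano member's is the lower by 1.5 kcal/mol.

For the methyl member the barrier at B3LYP-D3(BJ)/def2-SVP is 29.9 kcal/mol, for the cyano member it is 28.4 kcal/mol; the cyano member's is the lower by 1.5 kcal/mol.

From B3LYP/def2-SVP to B3LYP-D3(BJ)/def2-SVP the methyl member's barrier moves by -1.2 kcal/mol and the cyano member's by -1.2 kcal/mol; the gap, the cyano member's barrier less the methyl member's, stays at -1.5 kcal/mol: unchanged to the tenth.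

Across 101 counted pairs of 106 reactions in this class, barriers move by 1.1 kcal/mol in the median, gaps by 0.1 kcal/mol, each taken without its sign; in eight of ten pairs the gap moves by 0.2 kcal/mol at most; the order that is called at B3LYP/def2-SVP, in 44 pairs, stands at B3LYP-D3(BJ)/def2-SVP in 43, is turned round in none and is too close to call in 1; the count takes in this pair too.

When a further pair of the class is taken up, the estimate of the gap at B3LYP-D3(BJ)/def2-SVP is the gap at B3LYP/def2-SVP, to within 0.2 kcal/mol in eight cases of ten; a barrier by itself moves by 1.1 kcal/mol in the median, at least twice as far as a gap (0.1 kcal/mol); how true either level is lies outside these numbers.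

Worked on this pair: a move of 0.0 kcal/mol, within the allowance of 0.2 kcal/mol; the cyano member has the lower barrier at B3LYP/def2-SVP and at B3LYP-D3(BJ)/def2-SVP alike: the order holds.

How often such an estimate holds was counted on some computed cases of the class; for further cases it may hold less often.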